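Start at the sugar end of `O[C@H]1[C@H](O)[C@H](O[C@@H](Oc2c[c:1]([OH:2])[c:4](-[c:6]3[c:7](=[O:11])oc4c(ccc(c4)O)[c:8]3[OH:9])[cH:5]c2)[C@@H]1O)CO`. A hydroxymethyl arm hangs from a sugar ring that holds an oxygen among its carbons, and hydroxy groups line the ring carbons after that. Walk round to the carbon bonded to both the ring oxygen and an outer oxygen, then cross that outer oxygen to reach a benzene ring. The ether link sits opposite C4 on this ring, and the ring also holds C1, which carries the hydroxy oxygen O2 and its hydrogen H2, and C5, which carries H5. From C4 a single bond runs out to C6, and C6 belongs to a lactone ring fused to a second benzene ring. That far benzene ring has a hydroxy group of its own, out at the end of the molecule. The whole sugar side stays a passenger here, and the action sits at C6-C4. The motion is a biaryl-type turn through the plane. Now look at what flanks that bond. Around C6-C4, C8 bears a hydroxy group, C7 bears a carbonyl oxygen, C1 bears a hydroxy group and C5 bears a hydrogen. Behind the coordinates and energies stands a neural network potential named OrbMol v2.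

The drawing leaves several things open. How far do the rings turn, and which edges meet as they pass? How tight do the contacts get? Does the hinge itself stretch or bend, and does anything else move along with it? How high is the barrier, and where does the end lie against the start?

Take the shape first. The twist of one ring against the other goes from about 50° in the first minimum to 3° at the saddle point and to about 50° in the second minimum. At the saddle point C8 faces C5 and C7 faces C1. The dihedral angle C8-C6-C4-C1 is 180° at the saddle point. Now the two edges of the pass, in turn. On the edge where C8 faces C5, the closest contact at the transition state is O9···H5 at 1.94 Å. Where C7 passes C1, the nearest approach is O11···H2 at 1.54 Å. Then the hinge. In the first minimum C6-C4 is 1.49 Å, at the saddle point 1.51 Å, in the second minimum 1.49 Å. In the first minimum the angle C6-C4-C5 is 119°, at the transition state 118°, in the second minimum 119°. C1-O2 turns as well on the way.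

The potential stands in for ωB97M-V with def2-TZVPD. On to the energies. Barriers count from the starting minimum, as gas-phase electronic energy, save where noted. The turn crosses a saddle point 12.4 kcal/mol above the start in electronic energy, and the step carries 13.1 kcal/mol as the free energy of activation at 298 K (Grimme's treatment of low modes). The path started from one starting conformer. The end lies at 0.1 kcal/mol in electronic energy against the start, which counts as level. The free energy of the step at 298 K comes to 0.1 kcal/mol. A second flat form, C8 beside C1, was left out.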